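`C/[N:1]=[N+:4](\C)[N-:5]C(=O)C(F)(F)F.Br[C:8]#[CH:3]>>C[N:1]1[N:4](C)[N:5](C(=O)C(F)(F)F)[CH:3]=[C:8]1Br`

`COC(=O)[N-:5]/[N+:4](C)=[N:1]/C.Br[C:8]#[CH:3]>>COC(=O)[N:5]1[N:4](C)[N:1](C)[C:8](Br)=[CH:3]1`

As drawn, from left to right, either reaction is a 1,3-dipolar cycloaddition of an azimine to an alkyne.

The trifluoroacetyl member and the methoxycarbonyl member share the same alkyne and the same azimine frame. The alkyne is terminal, with bromine on C8 and hydrogen on C3. The azimine is a chain of three nitrogen atoms, N1, N4 and N5. N1 and N4 each carry a methyl group, N4 bears the formal positive charge, N5 bears the formal negative charge, and N1-N4 is drawn as a double bond. In both reactions two bonds form, N1-C8 and N5-C3, and no bond breaks. N1-N4 drops to a single bond, and C8-C3, a triple bond in the alkyne, is a double bond in the product. The one group that is changed stands directly on N5, an atom that gains a bond: the trifluoroacetyl member has a trifluoroacetyl group there, the methoxycarbonyl member a methoxycarbonyl group, each attached through its carbonyl carbon. The products are neutral five-membered rings built from N1, N4, N5, C3 and C8, in which the formal charges of the azimine are gone and every ring atom keeps its substituent.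

At 1.0 kcal/mol or less a gap counts as too close to call; electronic energy and the gas phase apply to every barrier here; the geometries come from B3LYP-D3(BJ)/def2-SVP for both levels; for either member a barrier is the height above the separated molecules.

For the trifluoroacetyl member the barrier at B3LYP-D3(BJ)/def2-SVP is 5.9 kcal/mol, for the methoxycarbonyl member it is 5.6 kcal/mol: 0.3 kcal/mol apart, and so too close to call.

At ωB97M-V/def2-TZVP the calculation gives 11.9 kcal/mol for the trifluoroacetyl member and 10.7 kcal/mol for the methoxycarbonyl member; between the two lies a gap of 1.2 kcal/mol, the methoxycarbonyl member being the lower.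

The trifluoroacetyl member's barrier moves by +6.0 kcal/mol from B3LYP-D3(BJ)/def2-SVP to ωB97M-V/def2-TZVP, the methoxycarbonyl member's by +5.1 kcal/mol; with its sign, as the methoxycarbonyl member's barrier less the trifluoroacetyl member's, the gap reads -0.3 kcal/mol and then -1.2 kcal/mol: a move of 0.9 kcal/mol.

With 354 pairs of 297 reactions of this class counted, the same change of level moves a barrier by 6.0 kcal/mol in the median and a pair's gap by 0.5 kcal/mol, sizes without sign; eight of ten gaps move by 1.6 kcal/mol or less; where the gap is called at B3LYP-D3(BJ)/def2-SVP, in 213 pairs, the order holds at ωB97M-V/def2-TZVP in 187, turns in 1 and is too close to call in 25; the class's count takes in this pair too.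

With a further pair of the class in view, the gap at ωB97M-V/def2-TZVP is estimated as the gap at B3LYP-D3(BJ)/def2-SVP, plus or minus 1.6 kcal/mol in eight cases of ten; against a gap's 0.5 kcal/mol, a barrier's own median move is 6.0 kcal/mol: twice as much or more; how true either level is lies outside these numbers.

With 0.9 kcal/mol, the move of this pair's gap lies within the allowance of 1.6 kcal/mol; too close to call at B3LYP-D3(BJ)/def2-SVP, the pair's order is called at ωB97M-V/def2-TZVP: the methoxycarbonyl member has the lower barrier.

How often such an estimate holds was counted on some computed cases of the class; for further cases it may hold less often.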